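`C/[CH:8]=[CH:4]\N.N[CH:1]=[O:7]`

Four atoms carry every change in this step: C8, C1, O7 and C4, and at the saddle point they form a ring of four atoms. The whole reaction is `C/[CH:8]=[CH:4]\N.N[CH:1]=[O:7]>>C[CH:8]1[CH:1](N)[O:7][CH:4]1N`.

Which atoms belong to which molecule? C8 and C4 are the two carbons of the double bond in `C/[CH:8]=[CH:4]\N`; C8 bears the methyl group and C4 the amino group. C1 and O7 are the carbonyl carbon and oxygen of `N[CH:1]=[O:7]`, and C1 bears an amino group of its own.

Which bonds must change to reach `C[CH:8]1[CH:1](N)[O:7][CH:4]1N`? C8-C1 forms and C4-O7 forms. Within the partners, C4-C8 drops to a single bond, and C1-O7 drops to a single bond as well. The product holds the four atoms in a ring of single bonds, with the methyl group and the two amino groups still attached where they were.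

Where do the geometries come from? The saddle point and the minima on both sides of it were optimised at B3LYP-D3(BJ)/def2-SVP in the gas phase. Each of the other levels is a single point on those geometries.

How are the energies counted? The convention is this: unless something else is named, an energy here is an electronic energy at B3LYP-D3(BJ)/def2-SVP in the gas phase, and a barrier is counted from the separated molecules.

How high is the climb at the geometry's own level? The calculation gives a barrier of 40.7 kcal/mol in electronic energy above the separated molecules at B3LYP-D3(BJ)/def2-SVP in the gas phase.

What does the same step cost at the other levels? Next to that value the calculation gives a barrier of 46.1 kcal/mol in electronic energy above the separated molecules at B3LYP/def2-SVP//B3LYP-D3(BJ)/def2-SVP in the gas phase. The second of the single points yields a barrier of 41.8 kcal/mol in electronic energy above the separated molecules at M06-2X/def2-TZVP//B3LYP-D3(BJ)/def2-SVP in the gas phase. The third yields a barrier of 40.6 kcal/mol in electronic energy above the separated molecules at ωB97M-V/def2-TZVP//B3LYP-D3(BJ)/def2-SVP in the gas phase.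

How much does the number move against the geometry's own level, and which way? According to the calculation, going from B3LYP-D3(BJ)/def2-SVP to B3LYP/def2-SVP//B3LYP-D3(BJ)/def2-SVP, in electronic energy in the gas phase, raises the barrier, counted from the separated molecules, by 5.3 kcal/mol. For the second single point, going from B3LYP-D3(BJ)/def2-SVP to M06-2X/def2-TZVP//B3LYP-D3(BJ)/def2-SVP, in electronic energy in the gas phase, raises the barrier, counted from the separated molecules, by 1.1 kcal/mol. For the third, going from B3LYP-D3(BJ)/def2-SVP to ωB97M-V/def2-TZVP//B3LYP-D3(BJ)/def2-SVP, in electronic energy in the gas phase, moves the barrier, counted from the separated molecules, by 0.1 kcal/mol, which counts as about the same.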